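Let us put both partners on the board and read off what sits around the reacting atoms. The first is `[H]/N=C\[N+:8](N)=[C-:2]\[H]`. Its C2 carries a formal negative charge and a single hydrogen, and it is drawn with a double bond to N8, which carries the formal positive charge. N8 in turn holds an amino group and the carbon of an imine group. The second partner is propene, `C=[CH:3]C`. Its C3 is the inner alkene carbon, with a methyl group on one side, the terminal methylene on the other, and the hydrogen H3.

The product is `[H]/N=C\[N:8](N)[CH2:2][C:3](=C)C`. Comparing the drawings, we see that C2-H3 forms and C2-C3 forms, while C3-H3 breaks. So C2 goes in between C3 and its hydrogen, and the alkene of propene is still there in the product. In the drawings C2-N8 drops to a single bond, and both formal charges are gone. The three atoms C2, C3 and H3 make up a ring of three atoms at the transition state.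

What do we want to know? Where do the three atoms stand at the reactant end of the path? Where on the path does the transition state lie? Is there any stop on the way? How high is the barrier? And where do the atoms stand at the product end?

Two conventions for the board. On the bonds, by bond order is meant the Wiberg bond order in the IAO basis, by charge the IAO charge. On the energies, unless something else is named, an energy here is an electronic energy at B3LYP-D3(BJ)/def2-SVP in the gas phase, and a barrier is counted from the complex of the two partners.

We begin at the reactant end and look at how close H3 and C3 are to C2, and at what the bond of propene to H3 still holds. The calculation finds that at 1% of the stretch of the path in which the bonds change the electronic energy at B3LYP-D3(BJ)/def2-SVP in the gas phase is 4.5 kcal/mol above the complex of the two partners, with C2-H3 at 2.03 Å (bond order 0.05), C2-C3 at 2.73 Å (0.06), C3-H3 at 1.10 Å (0.88).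

Now the course of the path as a whole. According to the calculation, the path runs in one stage. As for the top, the transition state comes at 62% of the stretch of the path in which the bonds change, and judged by how far the bond changes have come, the transition state is central.

How far along the path does each of the three bonds reach its midpoint? The calculation finds that C3-H3 is half changed at 58% of the stretch of the path in which the bonds change, that C2-H3 is half changed at 59% of that stretch, and that C2-C3 is half changed at 63% of that stretch.

Then the height. For the top of the path the calculation gives a barrier of 19.5 kcal/mol in electronic energy above the complex of the two partners at B3LYP-D3(BJ)/def2-SVP in the gas phase. On the same geometries, the second method gives a barrier of 24.8 kcal/mol in electronic energy above the complex of the two partners at ωB97M-V/def2-TZVP//B3LYP-D3(BJ)/def2-SVP in the gas phase.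

What remains is the product end, where we look at the same three distances again, and above all at the carbon-carbon contact. There the calculation finds that at 99% of the stretch of the path in which the bonds change the electronic energy at B3LYP-D3(BJ)/def2-SVP in the gas phase is -25.5 kcal/mol above the complex of the two partners, with C2-H3 at 1.09 Å (bond order 0.94), C2-C3 at 1.98 Å (0.83), C3-H3 at 2.26 Å (0.00).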